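Which groups sit on the reacting atoms? The reaction as drawn is `C/[CH:6]=[N+:2](/C)[O-:7].CCC[C:8](C)=[CH2:1]>>CCC[C@@:8]1(C)[O:7][N:2](C)[C@H:6](C)[CH2:1]1`. On the nitrone, C6 carries a methyl group and one hydrogen, and its neighbour N2 carries a methyl group and the oxygen O7. On the alkene, C1 is a methylene end, while C8 carries a methyl group and a propyl group.

Which bonds have to change? C6-C1 forms and O7-C8 forms. C6-N2 drops to a single bond, and C1-C8 drops to a single bond. The product `CCC[C@]1(C)C[C@@H](C)N(C)O1` holds a five-membered ring of one oxygen, one nitrogen and three carbons. The step drawn here, read from left to right, is a 1,3-dipolar cycloaddition of a nitrone to an alkene.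

How hard should the climb be, and what should the step release? The forecaster reasoned that none of these alkyl groups was activating. It reasoned that C8 must pyramidalize while carrying two alkyl groups, and that this would raise the barrier somewhat. The forecaster pictured a carbon-carbon pi bond and the pi system of the nitrone giving way to two new sigma bonds. It judged that the cost of closing the ring and of losing the conjugation would offset this gain only modestly.

How high is the barrier, then? The level is ωB97M-V/def2-TZVP//B3LYP-D3(BJ)/def2-SVP in the gas phase, the energies are given in electronic energy and a barrier is counted from the separated molecules, unless something else is named. The calculation gives a barrier of 15.9 kcal/mol at ωB97M-V/def2-TZVP//B3LYP-D3(BJ)/def2-SVP in the gas phase, in electronic energy, above the separated molecules. The blind forecast of 14.5 kcal/mol for the barrier in electronic energy above the separated molecules at ωB97M-V/def2-TZVP//B3LYP-D3(BJ)/def2-SVP in the gas phase was 1.4 kcal/mol too low, which counts as a hit.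

What do other levels make of the same saddle point? One set of structures, the saddle point and the minima on both sides as optimised at B3LYP-D3(BJ)/def2-SVP, gives a barrier in electronic energy above the separated molecules in the gas phase of 10.1 kcal/mol at B3LYP-D3(BJ)/def2-SVP, 12.1 kcal/mol at M06-2X/6-31G(d), 12.8 kcal/mol at ωB97X-D/def2-SVP and 15.9 kcal/mol at ωB97M-V/def2-TZVP. Along that row, going from B3LYP-D3(BJ)/def2-SVP to M06-2X/6-31G(d)//B3LYP-D3(BJ)/def2-SVP, in electronic energy in the gas phase, raises the barrier, counted from the separated molecules, by 2.0 kcal/mol. For the next entry, going from B3LYP-D3(BJ)/def2-SVP to ωB97X-D/def2-SVP//B3LYP-D3(BJ)/def2-SVP, in electronic energy in the gas phase, raises the barrier, counted from the separated molecules, by 2.7 kcal/mol.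

How does a surrounding medium act on the barrier? The barrier, counted from the separated molecules, rises by 1.8 kcal/mol on the way from the gas phase into a conductor-like polarizable continuum model of toluene, at B3LYP-D3(BJ)/def2-SVP, in electronic energy. With a second model of the same solvent, the barrier, counted from the separated molecules, rises by 2.3 kcal/mol on the way from the gas phase into the SMD (solvation model based on density) continuum model of toluene, at B3LYP-D3(BJ)/def2-SVP, in electronic energy. In another solvent, the barrier, counted from the separated molecules, rises by 3.4 kcal/mol on the way from the gas phase into a conductor-like polarizable continuum model of acetonitrile, at B3LYP-D3(BJ)/def2-SVP, in electronic energy. With the second model of that solvent, the barrier, counted from the separated molecules, rises by 3.2 kcal/mol on the way from the gas phase into the SMD (solvation model based on density) continuum model of acetonitrile, at B3LYP-D3(BJ)/def2-SVP, in electronic energy.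

Where does the step lead? The step ends with a -32.1 kcal/mol reaction energy at ωB97M-V/def2-TZVP//B3LYP-D3(BJ)/def2-SVP in the gas phase, in electronic energy, between the separate, relaxed molecules of the two sides. The blind forecast of -31.0 kcal/mol for the reaction energy in electronic energy between the separate, relaxed molecules of the two sides at ωB97M-V/def2-TZVP//B3LYP-D3(BJ)/def2-SVP in the gas phase was 1.1 kcal/mol too high, which counts as a hit. The path itself shows a -26.4 kcal/mol reaction energy at ωB97M-V/def2-TZVP//B3LYP-D3(BJ)/def2-SVP in the gas phase, in electronic energy, between the minima at the two ends of the path. The geometry's own level shows a -20.2 kcal/mol reaction energy at B3LYP-D3(BJ)/def2-SVP in the gas phase, in electronic energy, between the minima at the two ends of the path.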